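Start with what sits on each reacting atom. The azide `C=CC[N:1]=[N+:6]=[N-:7]` has an allyl group on N1, while N6 in the middle and N7 at the end carry nothing. The alkyne `[CH:2]#[C:3]Cc1cc(F)cc(F)c1` has a difluorobenzyl group on C3, and C2 carries a hydrogen. Each partner has one substituted end and one bare end, so there are two ways to join them.

One way, the substituted carbon at substituted nitrogen path, is drawn as `C=CC[N:1]=[N+:6]=[N-:7].Fc1cc(F)cc(C[C:3]#[CH:2])c1>>C=CC[n:1]1[n:6][n:7][cH:2][c:3]1Cc1cc(F)cc(F)c1`. Here N1-C3 forms and N7-C2 forms, and the allyl and benzyl groups end up on neighbouring atoms of the new five-membered ring. The other way, the substituted carbon at terminal nitrogen path, is drawn as `C=CC[N:1]=[N+:6]=[N-:7].Fc1cc(F)cc(C[C:3]#[CH:2])c1>>C=CC[n:1]1[n:6][n:7][c:3](Cc2cc(F)cc(F)c2)[cH:2]1`. Here N1-C2 forms and N7-C3 forms, and the two groups end up on ring atoms with C2 between them. Both routes are drawn as one reaction step, and the same three azide nitrogens and the same two alkyne carbons make up the ring.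

The forecaster reasoned from the drawings alone that neither partner would be strongly polarized. It argued that neither way of joining them would then be strongly preferred on electronic grounds. It thought that geometry at the transition state would decide. Where C3 meets N1, the allyl and benzyl chains would have to approach each other in the forming ring. Where C3 meets N7, the two chains should stay apart across the ring. The forecaster expected that the substituted carbon at terminal nitrogen path would have the lower barrier, and it reasoned that these geometric effects alone would set the size of the gap.

In the calculation, the level is ωB97M-V/def2-TZVP//B3LYP-D3(BJ)/def2-SVP in the gas phase, the energies are given in electronic energy and a barrier is counted from the separated molecules, unless something else is named. On the two barriers, the blind forecast that the substituted carbon at terminal nitrogen path would have the lower barrier does not hold: the barrier in electronic energy above the separated molecules at ωB97M-V/def2-TZVP//B3LYP-D3(BJ)/def2-SVP in the gas phase on the substituted carbon at substituted nitrogen path, 17.5 kcal/mol, is lower than that on the substituted carbon at terminal nitrogen path, 19.0 kcal/mol. The substituted carbon at substituted nitrogen path is favoured over the substituted carbon at terminal nitrogen path, of the paths computed, and the barrier in electronic energy above the separated molecules at ωB97M-V/def2-TZVP//B3LYP-D3(BJ)/def2-SVP in the gas phase of the substituted carbon at substituted nitrogen path lies 1.5 kcal/mol below that of the substituted carbon at terminal nitrogen path. As for the size of that gap, the blind forecast of 1.3 kcal/mol for the gap by which the substituted carbon at terminal nitrogen path would lie below the other, both barriers taken in electronic energy above the separated molecules at ωB97M-V/def2-TZVP//B3LYP-D3(BJ)/def2-SVP in the gas phase, came out 2.8 kcal/mol too large.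

Next come the two transition states themselves. At each one the reacting atoms form a ring of five atoms. The bond orders are of Wiberg's kind, in the IAO basis and the charges are IAO charges, at B3LYP-D3(BJ)/def2-SVP. With those measures in hand, the transition state is early in both paths. The two paths are about the same in the mean share of their change in bond order that the two forming bonds have made and the charge on N7, all at the transition state.

That leaves two things to compare on the two routes: how evenly the new bonds form, and how the charge sits on the reacting atoms. How even is the bond making at each saddle point? The synchronicity at the transition state of the substituted carbon at substituted nitrogen path, 0.91, is smaller than that at the transition state of the substituted carbon at terminal nitrogen path, 0.97. For the bonds of the second route, N1-C2 and N7-C3 are about equally far along at the transition state of the substituted carbon at terminal nitrogen path.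

Now the charges. The calculation finds -0.22 e on N1 at the transition state of the substituted carbon at substituted nitrogen path, 0.00 e on C3 and -0.22 e on C2. The other route has -0.20 e on N1 at the transition state of the substituted carbon at terminal nitrogen path, -0.04 e on C3 and -0.20 e on C2.

What about the two ring products at the end of each route? The reaction energy in electronic energy between the separate, relaxed molecules of the two sides at ωB97M-V/def2-TZVP//B3LYP-D3(BJ)/def2-SVP in the gas phase on the substituted carbon at terminal nitrogen path, -76.0 kcal/mol, and that on the substituted carbon at substituted nitrogen path, -76.6 kcal/mol, are about the same. For a second reading of the two barriers, the barrier in electronic energy above the separated molecules at B3LYP-D3(BJ)/def2-SVP in the gas phase on the substituted carbon at terminal nitrogen path, 13.0 kcal/mol, is higher than that on the substituted carbon at substituted nitrogen path, 10.4 kcal/mol.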